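Notes for later. Reading the structures in `c1ccc([C:2]#[N+:1][S-:6])cc1.COC(=O)CC[C:8]#[CH:3]>>COC(=O)CC[c:8]1[c:2](-c2ccccc2)[n:1][s:6][cH:3]1`, the phenyl ring sits on C2, and C2 is triply bonded to N1, which carries the formal positive charge. S6 hangs on N1 and carries the formal negative charge. On the other partner, C3 is the terminal alkyne carbon with its hydrogen, and C8 bears a chain of two methylene groups that ends in the methyl ester group. Two new bonds are needed: C2-C8 forms and S6-C3 forms. The product holds a five-membered ring.

As drawn, from left to right, this step is a 1,3-dipolar cycloaddition of a nitrile sulfide to an alkyne.

How high is the saddle point on the way there? And what exactly does "the barrier" count? I need a fixed starting convention before any number. Energies are given in electronic energy at ωB97M-V/def2-TZVP//B3LYP-D3(BJ)/def2-SVP in the gas phase and a barrier is counted from the separated molecules, unless something else is named. On that footing, the calculation assigns the step a barrier of 11.5 kcal/mol in electronic energy above the separated molecules at ωB97M-V/def2-TZVP//B3LYP-D3(BJ)/def2-SVP in the gas phase.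

What happens when the kind of energy changes? Zero-point energy is the vibrational energy that a molecule keeps even at absolute zero. Adding that term, the step has a barrier of 12.4 kcal/mol in electronic energy with zero-point energy above the separated molecules at ωB97M-V/def2-TZVP//B3LYP-D3(BJ)/def2-SVP in the gas phase. At B3LYP-D3(BJ)/def2-SVP in the gas phase, electronic energy with zero-point energy in place of electronic energy moves the barrier, counted from the separated molecules, by 0.9 kcal/mol: the two values count as about the same. Enthalpy is next, with a barrier of 12.0 kcal/mol in enthalpy above the separated molecules at ωB97M-V/def2-TZVP//B3LYP-D3(BJ)/def2-SVP in the gas phase. At B3LYP-D3(BJ)/def2-SVP in the gas phase, enthalpy in place of electronic energy moves the barrier, counted from the separated molecules, by 0.5 kcal/mol: the two values count as about the same. Going on to free energy, the step has a barrier of 25.8 kcal/mol in free energy (harmonic, 1 atm) above the separated molecules at ωB97M-V/def2-TZVP//B3LYP-D3(BJ)/def2-SVP in the gas phase. At B3LYP-D3(BJ)/def2-SVP in the gas phase, free energy (harmonic, 1 atm) in place of electronic energy raises the barrier, counted from the separated molecules, by 14.3 kcal/mol. With the low-mode treatment, the figure becomes a barrier of 26.5 kcal/mol in free energy (low modes after Grimme, 1 atm) above the separated molecules at ωB97M-V/def2-TZVP//B3LYP-D3(BJ)/def2-SVP in the gas phase. Switching the standard state, the harmonic route gives a barrier of 23.9 kcal/mol in free energy (harmonic, 1 M) above the separated molecules at ωB97M-V/def2-TZVP//B3LYP-D3(BJ)/def2-SVP in the gas phase. The low-mode route at that standard state gives a barrier of 24.6 kcal/mol in free energy (low modes after Grimme, 1 M) above the separated molecules at ωB97M-V/def2-TZVP//B3LYP-D3(BJ)/def2-SVP in the gas phase.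

Now keep the structures and swap the method: what does each one return? On the geometries optimised at B3LYP-D3(BJ)/def2-SVP, the saddle point's and those of the minima on both sides, the barrier in electronic energy above the separated molecules in the gas phase comes to 7.3 kcal/mol at B3LYP-D3(BJ)/def2-SVP, 20.3 kcal/mol at B3LYP/6-31G(d), 10.8 kcal/mol at ωB97X-D/def2-SVP and 11.5 kcal/mol at ωB97M-V/def2-TZVP. Per method, then, starting with the older combination: going from B3LYP-D3(BJ)/def2-SVP to B3LYP/6-31G(d)//B3LYP-D3(BJ)/def2-SVP, in electronic energy in the gas phase, raises the barrier, counted from the separated molecules, by 13.0 kcal/mol. For the other one on the same basis set, going from B3LYP-D3(BJ)/def2-SVP to ωB97X-D/def2-SVP//B3LYP-D3(BJ)/def2-SVP, in electronic energy in the gas phase, raises the barrier, counted from the separated molecules, by 3.5 kcal/mol.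

Where does the step lead? The calculation returns a reaction energy that comes to -67.1 kcal/mol in electronic energy between the minima at the two ends of the path at B3LYP-D3(BJ)/def2-SVP in the gas phase. The step has a reaction energy that comes to -75.8 kcal/mol in electronic energy between the minima at the two ends of the path at ωB97M-V/def2-TZVP//B3LYP-D3(BJ)/def2-SVP in the gas phase.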